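When `C/[N+:8]([CH2-:4])=[CH:2]\C` joins `CC(C)[C:1]#[CH:3]`, which of the two possible ring closures has the lower barrier, and how do their transition states compare?

Both paths start from these same two molecules, and on each of them two bonds form: the carbon ends C2 and C4 of the first molecule attach to C1 and C3, the two carbons of the triple bond. The ends are distinct. C2 carries a methyl group and C4 is a methylene end, while C1 carries the isopropyl group and C3 carries a hydrogen. What differs between the paths is the pairing.

On the substituted carbon at unsubstituted carbon path, `C/[N+:8]([CH2-:4])=[CH:2]\C.CC(C)[C:1]#[CH:3]>>CC(C)[C:1]1=[CH:3][C@@H:2](C)[N:8](C)[CH2:4]1`, C2-C3 and C4-C1 form. In the product, `CC(C)[C:1]1=[CH:3][C@@H:2](C)[N:8](C)[CH2:4]1`, C3 stands between C1 and C2. On the substituted carbon at substituted carbon path, `C/[N+:8]([CH2-:4])=[CH:2]\C.CC(C)[C:1]#[CH:3]>>CC(C)[C:1]1=[CH:3][CH2:4][N:8](C)[C@@H:2]1C`, C2-C1 and C4-C3 form instead. In that product, `CC(C)[C:1]1=[CH:3][CH2:4][N:8](C)[C@@H:2]1C`, C1 and C2 are bonded directly to each other. Either way the new ring holds C1, C3, C2, N8 and C4, the methyl group stays on N8, C2-N8 drops to a single bond, and the triple bond between C1 and C3 ends as the double bond of the ring.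

Three things are open. How far have the new bonds come at each transition state? What barrier does each path have? Does anything set the two transition states apart?

Both transition states are rings of five reacting atoms. The bond orders are of Wiberg's kind, in the IAO basis, at B3LYP-D3(BJ)/def2-SVP. Starting with the pairing of C2 to C3, the optimised structure shows 2.54 Å for C2-C3 and 2.59 Å for C4-C1 at the transition state of the substituted carbon at unsubstituted carbon path. In terms of bond order, C2-C3 has covered 16% of the way to its product bond order, and C4-C1 has covered 16% of the way to its product bond order.

The pairing of C2 to C1 is next, and its optimised structure shows 2.60 Å for C2-C1 and 2.54 Å for C4-C3 at the transition state of the substituted carbon at substituted carbon path. Here C2-C1 has covered 15% of the way to its product bond order, and C4-C3 has covered 17% of the way to its product bond order.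

Now the energies. Here the level is ωB97M-V/def2-TZVP//B3LYP-D3(BJ)/def2-SVP in the gas phase, energies are told in electronic energy and a barrier is measured from the separated molecules, save where something else is named. In the calculation, the barrier in electronic energy above the separated molecules at ωB97M-V/def2-TZVP//B3LYP-D3(BJ)/def2-SVP in the gas phase on the substituted carbon at substituted carbon path, -1.0 kcal/mol, and that on the substituted carbon at unsubstituted carbon path, -1.2 kcal/mol, are about the same. Set side by side, the barrier in electronic energy above the separated molecules at ωB97M-V/def2-TZVP//B3LYP-D3(BJ)/def2-SVP in the gas phase of the substituted carbon at unsubstituted carbon path and that of the substituted carbon at substituted carbon path lie 0.2 kcal/mol apart, which counts as about the same. The substituted carbon at unsubstituted carbon path and the substituted carbon at substituted carbon path lie too close to name a winner.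

What of the transition states themselves? Where does each stand along its path? As computed, the transition state is early in both paths.

Within each path, is one new bond further on than the other? For the pairing of C2 to C3, the distances are the place to start: C4-C1 at the transition state of the substituted carbon at unsubstituted carbon path, 2.59 Å, is longer than C2-C3, 2.54 Å. By bond order, at the transition state of the substituted carbon at unsubstituted carbon path, C4-C1 and C2-C3 are about equally far along.

The pairing of C2 to C1 meets the same two questions. By distance, C4-C3 at the transition state of the substituted carbon at substituted carbon path, 2.54 Å, is shorter than C2-C1, 2.60 Å. By bond order, C4-C3 and C2-C1 are about equally far along at the transition state of the substituted carbon at substituted carbon path.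

How do the two products compare with the starting molecules? In the calculation, the reaction energy in electronic energy between the separate, relaxed molecules of the two sides at ωB97M-V/def2-TZVP//B3LYP-D3(BJ)/def2-SVP in the gas phase on the substituted carbon at substituted carbon path, -91.4 kcal/mol, and that on the substituted carbon at unsubstituted carbon path, -91.0 kcal/mol, are about the same.

Finally, for the two barriers once again, the barrier in electronic energy above the separated molecules at B3LYP-D3(BJ)/def2-SVP in the gas phase on the substituted carbon at substituted carbon path, -3.0 kcal/mol, and that on the substituted carbon at unsubstituted carbon path, -3.3 kcal/mol, are about the same.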